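The reactant side as drawn is a single molecule, a carboxylic acid whose alpha carbon carries two methyl groups and a nitroso group: `C[C:9](C)([N:5]=O)[C:7](=O)[OH:3]>>C[C:9](C)=[C:7]=O.O=[N:5][OH:3]`. On the product side stand dimethylketene and nitrous acid. Two bonds break, C9-N5 and C7-O3, and one bond forms, O3-N5; the reacting atoms make up a ring of four at the transition state. In the calculation, at the product end of the path the product molecules lie side by side in one complex.

Reactant end of the path, transition state, product end: in that order, the Wiberg orders (IAO basis, at B3LYP-D3(BJ)/def2-SVP) of the bonds that change: O3-N5 0.01, 0.63, 1.07; C9-N5 0.92, 0.16, 0.01; C7-O3 1.10, 0.27, 0.00; C9-C7 0.91, 1.47, 1.71. C9-N5 is the link between the quaternary carbon and the nitroso nitrogen, and O3-N5 joins the hydroxyl oxygen of the acid group to that same nitrogen; among the bonds that form or break the one furthest along at the transition state is C9-N5, which breaks, at 83% of its change in bond order; the one least far along is O3-N5, which forms, at 58%. The synchronicity at the transition state is 0.91: it is counted only over the bonds that form or break (O3-N5, C9-N5 and C7-O3), not over those that only change their order, and 1 would mean that all of them have gone through the same share of their change in bond order.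

Again reactant end, transition state, product end of the path: the labelled atoms' IAO charges, at B3LYP-D3(BJ)/def2-SVP, in e: N5 0.08, 0.23, 0.24; C9 0.06, -0.11, -0.16; C7 0.52, 0.43, 0.40; O3 -0.46, -0.53, -0.41. C9 is the carbon that bears the two methyl groups and ends as the terminal carbon of the ketene, and among the labelled atoms C9 has become more negative by 0.17 e on the way to the transition state, more than any other. N5 is the nitrogen of the nitroso group, doubly bonded to its own oxygen on either side of the arrow, and the largest shift toward positive charge among the labelled atoms on the way to the transition state is N5's: 0.15 e. The Wiberg orders of an atom's own changing bonds, summed at the reactant end of the path, then at the transition state, then at the product end: C9 (C9-N5 and C9-C7): 1.83, 1.63, 1.72, with a value at the transition state that is neither its lowest nor its highest by as much as 0.10; N5 (O3-N5 and C9-N5): 0.93, 0.79, 1.08, with its lowest value at the transition state.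

For the passage of the hydroxyl group from the carboxyl carbon to the nitroso nitrogen through the four-membered ring, the calculation finds a barrier of 66.8 kcal/mol in electronic energy above the minimum at the reactant end of the path at ωB97M-V/def2-TZVP//B3LYP-D3(BJ)/def2-SVP in the gas phase.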